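Take the reaction as drawn and read it with me: `FC(F)(F)c1cccc(CC[S@H+:2][SiH2-:1])c1>>FC(F)(F)c1cccc(CC[S:2][SiH3:1])c1`. On the left, S2 carries a formal positive charge and holds three partners: the two-carbon chain that runs to the benzene ring, the silicon atom Si1 and the hydrogen H2. Si1 carries a formal negative charge, and besides S2 it holds two hydrogens of its own. The ring bears a trifluoromethyl group, and you will notice that this group stands several atoms away from both reacting centres. Now look at the right side. Both formal charges are gone, S2 holds two partners, and Si1 holds three hydrogens, with the former H2 among them. Count the hydrogens on silicon on each side: two on the left, three on the right.

The step drawn here, read from left to right, is a shift of a hydrogen from sulfur to silicon in the Lewis adduct of a silylene with a single thiol molecule, the second half of the insertion into the S-H bond, computed in the gas phase.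

What has to happen, if you go by the drawing alone? You can name it yourself: Si1-H2 forms and S2-H2 breaks. One hydrogen moves from S2 to its neighbour Si1, and those two atoms stay bonded to each other in the drawing. The chain, the ring and the trifluoromethyl group are drawn alike on both sides. Your attention belongs on three atoms: H2, S2 and Si1.

Numbers next, and one convention covers them: unless the sentence names something else, read every energy as electronic energy at B3LYP-D3(BJ)/def2-SVP in the gas phase and every barrier as measured from the minimum at the reactant end of the path. For the bonds, the bond orders are of Wiberg's kind, in the IAO basis and the charges are IAO charges. The path runs in one stage.

Take Si1-H2 and S2-H2 and read their lengths and bond orders. Once 2% of the stretch of the path in which the bonds change lies behind, the electronic energy at B3LYP-D3(BJ)/def2-SVP in the gas phase has come to 8.8 kcal/mol above the minimum at the reactant end of the path; Si1-H2 measures 2.31 Å (bond order 0.05), S2-H2 measures 1.37 Å (0.92).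

Where does the transition state lie? The transition state lies at 58% of the stretch of the path in which the bonds change. How far have the bond changes come there? Judged by how far the bond changes have come at the transition state, 54% on average (under 40% early, over 60% late), the transition state is central; the per cent of the stretch says where it lies on the way, which is another measure. Look at Si1-H2 and S2-H2 at that point, and set them beside what you just read. Once 58% of the stretch of the path in which the bonds change lies behind, the electronic energy at B3LYP-D3(BJ)/def2-SVP in the gas phase has come to 14.1 kcal/mol above the minimum at the reactant end of the path; Si1-H2 measures 1.68 Å (bond order 0.51), S2-H2 measures 1.60 Å (0.46).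

The point at 58% of that stretch is not the path's end: its energy stands 59.8 kcal/mol above the minimum at the product end of the path. The calculation finds a -45.7 kcal/mol reaction energy at B3LYP-D3(BJ)/def2-SVP in the gas phase, in electronic energy, between the minima at the two ends of the path.

How high is the barrier for this shift of H2? The calculation gives a barrier of 14.1 kcal/mol at B3LYP-D3(BJ)/def2-SVP in the gas phase, in electronic energy, above the minimum at the reactant end of the path. Right beside it stands a barrier of 17.9 kcal/mol at ωB97M-V/def2-TZVP//B3LYP-D3(BJ)/def2-SVP in the gas phase, in electronic energy, above the minimum at the reactant end of the path.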